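`CC[C@:3](CC(=O)C(F)(F)F)([CH2:4]C)[Se@:7](C)=[O:6]`

Se7 stands on C3, is drawn double-bonded to the oxygen O6 and carries a methyl group. C3 bears no hydrogen. Its four bonds go to Se7, to an ethyl group, to the methylene of a side chain that ends in a trifluoromethyl ketone, and to C4. C4 is the methylene of a second ethyl group, and H4 is one of its hydrogens.

What do these atoms do? The step as drawn is `CC[C@:3](CC(=O)C(F)(F)F)([CH2:4]C)[Se@:7](C)=[O:6]>>CC/[C:3](CC(=O)C(F)(F)F)=[CH:4]\C.C[Se:7][OH:6]`.

The step drawn here, read from left to right, is a selenoxide syn elimination.

The products are `C/[CH:4]=[C:3](\CC)CC(=O)C(F)(F)F` and `C[Se:7][OH:6]`. In the drawing, H4-O6 forms, while H4-C4 and C3-Se7 break. Se7-O6 drops to a single bond, C4-C3 rises to a double bond, and the alkene carries three carbon substituents.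

What should such a step cost, judged from the structures alone? The forecaster reasoned that the cyclic arrangement would be easily reached. It reasoned that bond breaking and bond forming would be well synchronized. The forecaster thought that C3-Se7 would be weak at so substituted a carbon, and that the forming alkene would ease the climb.

And where should the step end? The forecaster reasoned that one molecule becoming two would help. It argued that the strong H4-O6 bond and the new pi bond would outweigh the loss of the weak C3-Se7 bond. On electronic energy alone the step was expected to run downhill.

How high is the climb in the calculation? Energies are given in electronic energy at ωB97M-V/def2-TZVP//B3LYP-D3(BJ)/def2-SVP in the gas phase and a barrier is counted from the reactant at its lowest located minimum, unless something else is named. The calculation gives a barrier of 26.2 kcal/mol above the reactant at its lowest located minimum, in electronic energy at ωB97M-V/def2-TZVP//B3LYP-D3(BJ)/def2-SVP in the gas phase. The blind forecast of 21.0 kcal/mol for the barrier in electronic energy above the reactant at its lowest located minimum at ωB97M-V/def2-TZVP//B3LYP-D3(BJ)/def2-SVP in the gas phase lies 5.2 kcal/mol under the calculated value.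

From where else can that climb be counted? The path has a starting point of its own, with a barrier of 23.9 kcal/mol above the minimum at the reactant end of the path, in electronic energy at ωB97M-V/def2-TZVP//B3LYP-D3(BJ)/def2-SVP in the gas phase.

What do other levels say about the same saddle point? Level after level on the same structures (the saddle point and the minima on both sides, from B3LYP-D3(BJ)/def2-SVP), the barrier in electronic energy above the reactant at its lowest located minimum in the gas phase reads 17.9 kcal/mol at B3LYP-D3(BJ)/def2-SVP, 20.9 kcal/mol at B3LYP-D3(BJ)/6-31G(d), 20.5 kcal/mol at B3LYP-D3(BJ)/def2-TZVP, 24.5 kcal/mol at M06-2X/6-31G(d) and 26.2 kcal/mol at ωB97M-V/def2-TZVP. Taken one at a time against the level of the geometries, the shifts begin here: going from B3LYP-D3(BJ)/def2-SVP to B3LYP-D3(BJ)/6-31G(d)//B3LYP-D3(BJ)/def2-SVP, in electronic energy in the gas phase, raises the barrier, counted from the reactant at its lowest located minimum, by 3.0 kcal/mol. Likewise, going from B3LYP-D3(BJ)/def2-SVP to B3LYP-D3(BJ)/def2-TZVP//B3LYP-D3(BJ)/def2-SVP, in electronic energy in the gas phase, raises the barrier, counted from the reactant at its lowest located minimum, by 2.6 kcal/mol. Finally, going from B3LYP-D3(BJ)/def2-SVP to M06-2X/6-31G(d)//B3LYP-D3(BJ)/def2-SVP, in electronic energy in the gas phase, raises the barrier, counted from the reactant at its lowest located minimum, by 6.6 kcal/mol.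

Where does the step lead? The path ends at a -11.6 kcal/mol reaction energy between the minima at the two ends of the path, in electronic energy at ωB97M-V/def2-TZVP//B3LYP-D3(BJ)/def2-SVP in the gas phase. The level of the geometries gives a -15.1 kcal/mol reaction energy between the minima at the two ends of the path, in electronic energy at B3LYP-D3(BJ)/def2-SVP in the gas phase. The products, once apart, show a -0.8 kcal/mol reaction energy between the separate, relaxed molecules of the two sides, in electronic energy at ωB97M-V/def2-TZVP//B3LYP-D3(BJ)/def2-SVP in the gas phase. The blind forecast of -10.0 kcal/mol for the reaction energy in electronic energy between the separate, relaxed molecules of the two sides at ωB97M-V/def2-TZVP//B3LYP-D3(BJ)/def2-SVP in the gas phase lies 9.2 kcal/mol under the calculated value.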